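`N#Cc1cccc([C@:7]2(c3ccccc3)[CH2:9][C:1](=O)[O:5]2)c1>>N#Cc1cccc([C:7](c2ccccc2)=[CH2:9])c1.O=[C:1]=[O:5]`

`O=[C:1]1[CH2:9][C@@:7](c2ccccc2)(c2ccc(Br)cc2)[O:5]1>>O=[C:1]=[O:5].Brc1ccc([C:7](c2ccccc2)=[CH2:9])cc1`

The two reactions drawn here belong to one class: read from left to right, each is a loss of carbon dioxide from a beta-lactone ([2+2] cycloreversion to an alkene).

The single change between the two structures is one aryl group on C7: the 3-cyanophenyl member carries a 3-cyanophenyl group there, the 4-bromophenyl member a 4-bromophenyl group. Everything else is drawn alike. Each molecule is built on a four-membered lactone ring made of C7, C9, C1 and O5. C1 is the carbonyl carbon, with its double-bonded oxygen outside the ring. O5 is the ring oxygen, and C9 is a methylene group between C1 and C7. C7 is a quaternary carbon bonded to O5, C9, a phenyl group and the aryl group that varies.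

In both reactions two ring bonds break: C9-C1 and C7-O5. The other two ring bonds stay: C9-C7 rises to a double bond, and O5-C1 rises to a double bond.

The changed aryl ring is bonded directly to C7, so it sits on an atom that loses a bond. The substituent on that ring stands further off: the cyano group meta to the ring carbon bonded to C7, the bromine para to it.

The products are carbon dioxide, built from C1, O5 and the carbonyl oxygen, and an alkene with C7 doubly bonded to C9. C9 is the methylene end of that alkene, and C7 keeps its phenyl group and the aryl group of its member.

The energies in both media rest on the geometries optimised in the gas phase; two barriers that lie 1.0 kcal/mol or less apart count as too close to call; every barrier below is an electronic energy at B3LYP-D3(BJ)/def2-SVP; both members' barriers are counted from the reactant at its lowest located minimum.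

In the gas phase the barrier is 28.5 kcal/mol for the 3-cyanophenyl member and 27.2 kcal/mol for the 4-bromophenyl member; the 4-bromophenyl member's is the lower by 1.3 kcal/mol.

The 3-cyanophenyl member comes to a barrier of 22.1 kcal/mol in a conductor-like polarizable continuum model of acetonitrile, the 4-bromophenyl member to one of 20.4 kcal/mol, a gap of 1.7 kcal/mol with the 4-bromophenyl member as the lower.

Set against the gas phase, the conductor-like model of acetonitrile moves the 3-cyanophenyl member's barrier by -6.4 kcal/mol and the 4-bromophenyl member's by -6.8 kcal/mol; taken as the 4-bromophenyl member's barrier less the 3-cyanophenyl member's, the gap is -1.3 kcal/mol in the gas phase and -1.7 kcal/mol in the conductor-like model of acetonitrile, a move of 0.4 kcal/mol.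

Taking the counted pairs of the class together, 196 pairs of 106 reactions, 4.3 kcal/mol is the median size of a barrier's move and 1.4 kcal/mol that of a gap's; eight of ten gaps move by 3.1 kcal/mol or less; the order that is called in the gas phase, in 151 pairs, stands in the conductor-like model of acetonitrile in 140, is turned round in none and is too close to call in 11; this pair is among those counted.

For a further pair of this class, what the gap is in the gas phase serves as the estimate in the conductor-like model of acetonitrile, and eight of ten stay within 3.1 kcal/mol of that; a single barrier is another matter: its median move, 4.3 kcal/mol, is at least twice the gap's, 1.4 kcal/mol; how true the continuum model is lies outside these numbers.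

Worked on this pair: a move of 0.4 kcal/mol, within the allowance of 3.1 kcal/mol; the order of the two holds, with the 4-bromophenyl member the lower in the gas phase as in the conductor-like model of acetonitrile.

How often such an estimate holds was counted on some computed cases of the class; for further cases it may hold less often.

Outside that comparison, on the same geometries, the more reliable ωB97M-V/def2-TZVP gives gas-phase barriers of 36.0 kcal/mol for the 3-cyanophenyl member and 34.8 kcal/mol for the 4-bromophenyl member.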